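`C[O:1][CH:4](C)[C:5](N)(O)[CH2:6]N`

Four bonds are at issue in this rearrangement: C4-C6 and C5-O1 form, while C5-C6 and C4-O1 break. The reactant is `C[O:1][CH:4](C)[C:5](N)(O)[CH2:6]N` and the product is `C[O:1][C:5](N)(O)[CH:4](C)[CH2:6]N`. As drawn, the methoxy oxygen O1 sits on C4, the carbon that also carries a methyl group, and the aminomethyl carbon C6 sits on C5, the carbon that bears the amino and hydroxy groups. C4 and C5 are bonded to each other on both sides of the equation. In the product the two groups have exchanged their places, the methoxy group now standing on C5 and the aminomethyl group on C4. The reacting atoms O1, C4, C5 and C6 form a ring of four atoms at the transition state.

The drawn structures leave several matters open. Where along the path does the transition state lie? How high is the barrier of such a double shift? Do the four bonds change in one stage, and is there any order among them that the calculation can establish?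

A convention on the bonds comes first: bond orders are Wiberg bond orders in the IAO basis. For the energies, the level is B3LYP-D3(BJ)/def2-SVP in the gas phase and the energies are given in electronic energy, unless something else is named; a barrier is counted from the minimum at the reactant end of the path.

On the location of the saddle point, the transition state comes at 37% of the stretch of the path in which the bonds change. The computed path yields a barrier in electronic energy above the minimum at the reactant end of the path at B3LYP-D3(BJ)/def2-SVP in the gas phase that comes to 76.5 kcal/mol. A single-point treatment on the same geometries returns a barrier in electronic energy above the minimum at the reactant end of the path at ωB97M-V/def2-TZVP//B3LYP-D3(BJ)/def2-SVP in the gas phase that comes to 86.3 kcal/mol. As to the form of the profile, the path has a single stage.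

What remains is the state of the four bonds on the product side of the saddle point. The matter of interest at the next point is where the two migrating groups stand: whether C6 is already held by C4, and whether O1 is attached to either carbon. The calculation finds that 49% into the stretch of the path in which the bonds change, the electronic energy at B3LYP-D3(BJ)/def2-SVP in the gas phase stands at 65.6 kcal/mol above the minimum at the reactant end of the path; C4-C6 is 1.96 Å long (bond order 0.70), C5-O1 is 2.37 Å long (0.16), C5-C6 is 2.44 Å long (0.04), C4-O1 is 2.16 Å long (0.12).

The oxygen deserves separate attention, and the question is how its new bond stands in the sequence relative to the others. Here the calculation does give an order: along the path C4-O1 changes before C5-O1. Likewise, along the path C5-C6 changes before C5-O1, and along the path C4-C6 changes before C5-O1. The position at which the oxygen's new bond reaches its midpoint is also defined: C5-O1 is half changed at 80% of the stretch of the path in which the bonds change.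

The end of the stretch is the place to ask whether the carbon-oxygen bond at C5 has reached the length of an ordinary single bond, and what energy the molecule has there. At that end, 100% into the stretch of the path in which the bonds change, the electronic energy at B3LYP-D3(BJ)/def2-SVP in the gas phase stands at 4.4 kcal/mol above the minimum at the reactant end of the path; C4-C6 is 1.53 Å long (bond order 0.99), C5-O1 is 1.65 Å long (0.72), C5-C6 is 2.57 Å long (0.00), C4-O1 is 2.39 Å long (0.02).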